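In `CN(C)[NH:9]/[N:5]=[CH:3]\[CH2:1]C>>C[CH3:1].CN(C)[N:9]=[N+:5]=[CH-:3]`, the reacting nitrogen N9 bears H9 and a dimethylamino group, and the reacting carbon C1 bears a methyl group and is bonded to C3. Sorted by what happens to the bonds, this step stands with steps that start from one molecule, from a public data set, recomputed at one level, in which likewise a carbon-hydrogen bond forms, a carbon-carbon bond breaks, a hydrogen-nitrogen bond breaks and a nitrogen-nitrogen single bond becomes a double bond. Of a structure only the changing bonds, and which of them have an atom in common, decide on membership; 10 non-hydrogen atoms is the largest member's size. The reactant is an open chain with no ring and no formal charge. Its carbon end is a propylidene unit: the methyl group, then the methylene carbon C1, then C3, which carries one hydrogen and a double bond to N5. N5 carries no hydrogen and is singly bonded to N9, so three nitrogen atoms stand in a row, and the third of them carries two methyl groups. Two bonds break in this step, C1-C3 and N9-H9, and one bond forms, C1-H9. H9 moves from N9 to C1, and C1 parts from C3. N9-N5 rises to a double bond. Two molecules result. One is ethane, in which C1 bears the former H9 in place of C3. The other holds C3 and the nitrogen chain: N9 now has its double bond to N5, N5 carries a formal positive charge between two double bonds, and C3 carries a formal negative charge. Measured from the minimum at the reactant end of the path, the two barriers share one level, B3LYP-D3(BJ)/def2-SVP in the gas phase, which also gave geometries and harmonic frequencies; in this class one molecule passes through the saddle point. The energy that vibrations keep at absolute zero, the zero-point energy, differs between starting point and saddle point: that difference is added to the electronic barrier. -6.2 kcal/mol: that is the correction of this step, whose barrier is 82.0 kcal/mol in electronic energy and 75.8 kcal/mol with zero-point energy. Counted over 51 of the class's steps, the correction has a median of -5.3 kcal/mol; the middle four fifths reach from -6.0 kcal/mol to -4.7 kcal/mol; the step told here lies under that range. To estimate a further step of this class, take 5.3 kcal/mol off its electronic barrier and expect to be within 0.7 kcal/mol, as for at least four in five counted steps. Here: 82.0 kcal/mol less 5.3 kcal/mol leaves 76.7 kcal/mol, against 75.8 kcal/mol computed: 0.9 kcal/mol apart, outside the margin. B3LYP-D3(BJ)/def2-SVP puts this step's electronic barrier too low: on the same geometries ωB97M-V/def2-TZVP gives 89.3 kcal/mol.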